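`O=[C:3]=[CH:6]Br.COC(OC)[CH:9]=[O:4]>>COC(OC)[C@H:9]1[C@H:6](Br)[C:3](=O)[O:4]1`

`O=[C:3]=[CH:6]Br.FC(F)(F)c1cccc([CH:9]=[O:4])c1>>O=[C:3]1[C@H:6](Br)[C@@H:9](c2cccc(C(F)(F)F)c2)[O:4]1`

Taken from left to right as drawn, each of the two reactions is a [2+2] cycloaddition of a ketene with a carbonyl compound to a beta-lactone.

The single change between the two structures lies in the group on C9: the dimethoxymethyl member carries a dimethoxymethyl group there, and the 3-(trifluoromethyl)phenyl member carries a 3-(trifluoromethyl)phenyl group. On the left-hand side of each reaction stand two separate molecules. One is the ketene, whose central carbon C3 is doubly bonded to C6, and C6 bears the bromine atom. The other is an aldehyde, in which C9 is doubly bonded to O4. On the right-hand side stands one molecule, with a four-membered lactone ring made up of C3, C6, C9 and O4. It has two bonds that the left-hand side has not. C6-C9 forms between the brominated ketene carbon and the aldehyde carbon. C3-O4 forms between the central ketene carbon and the aldehyde oxygen. No connection between atoms is gone on the right-hand side. C6-C3 drops to a single bond. C9-O4 drops to a single bond. The changed group stands directly on C9 on both sides, on an atom whose bonds change: on the left-hand side at the aldehyde carbon, on the right-hand side at the ring carbon that joins C6 and O4. In the dimethoxymethyl member, the two methoxy groups stand on the carbon bonded to C9. In the 3-(trifluoromethyl)phenyl member, a benzene ring carbon is bonded to C9, and the trifluoromethyl group stands at the meta position of that ring.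

The four numbers rest on the structures optimised at B3LYP-D3(BJ)/def2-SVP; what is compared throughout is the electronic reaction energy in the gas phase; lower means more negative or less positive, and a lower member is named only where the two differ by more than 1.0 kcal/mol; a reaction energy is, for both members, the difference between the separate, relaxed molecules of the two sides, left-hand side subtracted from right-hand side. For the reaction energy at B3LYP-D3(BJ)/def2-SVP the calculation returns -41.2 kcal/mol for the dimethoxymethyl member and -31.7 kcal/mol for the 3-(trifluoromethyl)phenyl member: the dimethoxymethyl member is lower in reaction energy by 9.5 kcal/mol. Taken at B3LYP-D3(BJ)/def2-TZVP, the reaction energy is -34.5 kcal/mol in the dimethoxymethyl member's case and -26.6 kcal/mol in the 3-(trifluoromethyl)phenyl member's: the dimethoxymethyl member is lower in reaction energy by 7.9 kcal/mol. Run the 3-(trifluoromethyl)phenyl member's reaction forwards and the dimethoxymethyl member's backwards, on paper: the energy of that exchange is the 3-(trifluoromethyl)phenyl member's reaction energy less the dimethoxymethyl member's. On going from B3LYP-D3(BJ)/def2-SVP to B3LYP-D3(BJ)/def2-TZVP the reaction energy of the dimethoxymethyl member shifts by +6.7 kcal/mol, the one of the 3-(trifluoromethyl)phenyl member by +5.1 kcal/mol; the difference between the two changes by 1.6 kcal/mol, from +9.5 kcal/mol to +7.9 kcal/mol. Within the class (461 counted pairs from 357 reactions), 0.4 kcal/mol is the median size of a difference's change, 6.2 kcal/mol that of a reaction energy's shift; in eight pairs out of ten the change is 1.1 kcal/mol or less; a lower member is named at B3LYP-D3(BJ)/def2-SVP in 393 pairs; at B3LYP-D3(BJ)/def2-TZVP that member stays lower in 382, gives way in none, and the call is too close in 11; this pair is one of the pairs counted for the class. Given a further pair from this class, take the difference at B3LYP-D3(BJ)/def2-TZVP to be its value at B3LYP-D3(BJ)/def2-SVP: within 1.1 kcal/mol of that value eight times out of ten; of the 393 ranked pairs the ranking survives in 382; for a single reaction energy the median shift is 6.2 kcal/mol: at least twice a difference's 0.4 kcal/mol; the 1.1 kcal/mol reflects how the differences scatter, not how accurate either level is. This pair: a change of 1.6 kcal/mol in the difference, outside the 1.1 kcal/mol that covers eight pairs in ten; the ranking is the same both times: the dimethoxymethyl member lies lower at B3LYP-D3(BJ)/def2-SVP and at B3LYP-D3(BJ)/def2-TZVP.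

How often such an estimate holds was counted on some computed cases of the class; for further cases it may hold less often.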